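What can be read off the drawn reactant `C=[C:5](C)[C:2](=O)[N:1]=[C:4](N)N`? C5 is the inner carbon of an isopropenyl group: it bears a methyl group and a terminal methylene. It is bonded to the carbonyl carbon C2. C2 is bonded to N1, and N1 is doubly bonded to C4, which bears two amino groups.

What does the product `C=[C:5](C)[C:4](N)(N)[N:1]=[C:2]=O` ask for? C4-C5 forms and C2-C5 breaks, so the isopropenyl group stands on C4 in the product. C2-N1 rises to a double bond, which makes C2 the carbon of an isocyanate group. C4-N1 drops to a single bond. The reacting atoms C5, C2, N1 and C4 form a ring of four atoms at the transition state.

What would one expect from the structures alone? The forecaster pictured C5 held partly by both carbons, with N1 as the pivot. It reasoned that such a shift of a carbon group should be costly, since the bonding at the saddle point would be weak. The forecaster thought that the alkene on C5 and the two amino groups on C4 could ease this somewhat. The forecaster argued that the product should lie above the reactant, because it would give up the conjugated arrangement of the reactant. It expected both partial bonds to be long. The forecaster held that the breaking bond should be stretched further along than the forming bond, since the product was expected to lie higher.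

How long are the two partial bonds at the saddle point? The calculation gives this comparison: C4-C5 at the transition state, 2.11 Å, is longer than C2-C5, 2.06 Å. For the forming bond, the blind forecast of 2.15 Å for C4-C5 at the transition state came out 0.04 Å too long, which counts as a hit. For the breaking bond, the forecast of 2.05 Å for C2-C5 came out 0.01 Å too short, which counts as a hit.

How far has each bond come? A word on the measure is needed here: the bond orders are of Wiberg's kind, in the IAO basis and the charges are IAO charges, at B3LYP-D3(BJ)/def2-SVP on the data set's geometries. The calculation gives C4-C5 with a bond order of 0.37 at the transition state and C2-C5 with a bond order of 0.34. On the share of each change: C4-C5 stands at 38% of its change in bond order, and C2-C5 stands at 66% of its change in bond order. The blind forecast that C2-C5 would be further along than C4-C5 at the transition state has the numbers leaning in its favour: these shares put C2-C5 ahead, though the lead is not wide enough on every measure for a firm call.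

What of the two bonds to N1? The calculation gives C2-N1 with a bond order of 1.58 at the transition state and C4-N1 with a bond order of 1.02.

Which side does the saddle point look like? By the calculation, on average the two forming and breaking bonds stand at 52% of their change in bond order, and this is a central transition state.

How is charge spread over the three carbons? The calculation gives C5 with a charge of -0.17 e at the transition state, C2 with a charge of 0.47 e and C4 with a charge of 0.42 e.

Now the energies, and with them the convention: the level is B3LYP-D3/TZVP in the gas phase and the energies are given in electronic energy, unless something else is named; a barrier is counted from the reactant as the data set optimised it on its own. The energies are the RGD1 data set's own, at B3LYP-D3/TZVP; the set assigned the saddle point to this reaction with a trained classifier and reports no path followed from it at a DFT level; bond orders and charges are ours, at B3LYP-D3(BJ)/def2-SVP on the data set's geometries.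

How high is the barrier? The calculation gives a barrier of 71.8 kcal/mol in electronic energy at B3LYP-D3/TZVP in the gas phase (above the reactant as the data set optimised it on its own). On the height, the blind forecast of 50.0 kcal/mol for the barrier in electronic energy at B3LYP-D3/TZVP in the gas phase (above the reactant as the data set optimised it on its own) came out 21.8 kcal/mol too low.

How do the two sides compare? The calculation gives a reaction energy of 18.7 kcal/mol in electronic energy at B3LYP-D3/TZVP in the gas phase (between the molecules of the two sides, each as the data set optimised it on its own).

And the way back? For the reverse reaction the calculation gives a reverse barrier of 53.1 kcal/mol in electronic energy at B3LYP-D3/TZVP in the gas phase (above the product as the data set optimised it on its own).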